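Bonds to track in `O=[N+]([O-])[C@H:2]1[CH:4]=[N:8][CH2:7]1>>O=[N+]([O-])/[CH:2]=[CH:4]\[N:8]=[CH2:7]`: C2-C7 breaks, C2-C4 rises to a double bond, N8-C7 rises to a double bond, and C4-N8 drops to a single bond. C2-C7 is the one bond lost outright; the other three join atoms that stay bonded on both sides. As drawn, from left to right, this step is a four-electron ring opening of a 1-azetine.

Reading the left side: C2, C4, N8 and C7 make up a four-membered ring. C2 carries the nitro group and a hydrogen, C4 a single hydrogen, C7 two hydrogens, N8 none. C2 is also the one stereocentre drawn. Reading the right side: the ring is gone and an open chain runs C2, C4, N8, C7, with the nitro group at the C2 end and a methylene end at C7. The ring's one double bond has given way to two in the chain, and the nitro group, with its plus on nitrogen and minus on oxygen, is drawn alike on both sides. Nothing new forms between atoms that were apart.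

The saddle point and the minima on both sides were optimised at B3LYP-D3(BJ)/def2-SVP in the gas phase; every other level here is a single point on those geometries. Open questions for this step: how high is the barrier, how far apart are the barriers at the different levels, and where does the open chain lie relative to the ring? Convention for everything below: unless something else is named, an energy here is an electronic energy at B3LYP-D3(BJ)/def2-SVP in the gas phase, and a barrier is counted from the reactant at its lowest located minimum.

Shifts go into these notes ahead of the barriers themselves. Start with the pair of levels whose names differ by the dispersion term. At B3LYP-D3(BJ)/def2-SVP, in electronic energy, the D3(BJ) dispersion term moves the barrier, counted from the reactant at its lowest located minimum, by 0.5 kcal/mol, which counts as about the same. Next on my list is ωB97X-D/def2-SVP, reached as a single point. Going from B3LYP-D3(BJ)/def2-SVP to ωB97X-D/def2-SVP//B3LYP-D3(BJ)/def2-SVP, in electronic energy in the gas phase, raises the barrier, counted from the reactant at its lowest located minimum, by 6.3 kcal/mol.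

Now the barriers themselves, in that same order, opening with the geometry's own level. The calculation gives a barrier in electronic energy above the reactant at its lowest located minimum at B3LYP-D3(BJ)/def2-SVP in the gas phase that comes to 35.1 kcal/mol. Next in the notes stands a barrier in electronic energy above the reactant at its lowest located minimum at B3LYP/def2-SVP//B3LYP-D3(BJ)/def2-SVP in the gas phase that comes to 35.6 kcal/mol. The third entry is a barrier in electronic energy above the reactant at its lowest located minimum at ωB97X-D/def2-SVP//B3LYP-D3(BJ)/def2-SVP in the gas phase that comes to 41.3 kcal/mol.

Now the two ends of the step, the ring `O=[N+]([O-])[C@H]1C=NC1` and the open chain `C=N/C=C\[N+](=O)[O-]`. Where does the chain lie relative to the ring? The step comes with a reaction energy in electronic energy between the separate, relaxed molecules of the two sides at B3LYP-D3(BJ)/def2-SVP in the gas phase that comes to -8.0 kcal/mol. Beside it stands a reaction energy in electronic energy between the separate, relaxed molecules of the two sides at B3LYP/def2-SVP//B3LYP-D3(BJ)/def2-SVP in the gas phase that comes to -8.0 kcal/mol. The third entry is a reaction energy in electronic energy between the separate, relaxed molecules of the two sides at ωB97X-D/def2-SVP//B3LYP-D3(BJ)/def2-SVP in the gas phase that comes to -2.1 kcal/mol.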